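The forecaster's first thought on seeing `C/[CH:4]=[CH:2]/[CH2:1][O:9][c:12]1[cH:8][cH:11][c:13](C2CC2)[cH:7][cH:6]1>>C[C@H:4]([CH:2]=[CH2:1])[C@H:8]1[C:12](=[O:9])[CH:6]=[CH:7][C:13](C2CC2)=[CH:11]1` was that the benzene ring would be given up for a carbonyl. The step drawn here, read from left to right, is a Claisen-type [3,3]-sigmatropic rearrangement of an allyl vinyl or allyl aryl ether, sulfide or amine.

Read the drawing carefully. On the left, O9 ties a four-carbon chain to the ring. C1 is the methylene end of that chain, C2 and C4 share its double bond, and C4 bears the methyl group. O9 sits on C12. C8 and C6 flank C12, C11 and C7 flank C13, and C13, across the ring from C12, bears the cyclopropyl group. In the connectivity, C8-C4 forms and O9-C1 breaks. The drawn product needs the rest of the bonds rearranged: C12-O9 rises to a double bond, C1-C2 rises to a double bond, and C2-C4 drops to a single bond. In the old benzene ring, C8-C12 and C8-C11 drop to single bonds, while C11-C13 and C7-C6 rise to double bonds. On the right, C4 hangs on C8 with its methyl group and a vinyl group made of C2 and C1. C4, C2, C1, O9, C12 and C8 are the six atoms of the reacting ring.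

From here the forecaster reasoned toward a barrier. It reasoned that the cost of giving up the benzene ring should dominate the climb. The forecaster thought the methyl on C4 would push the barrier up a little, and that the cyclopropyl group on C13 would give part of that back as a weak para donor. The forecaster pictured a somewhat dissociative saddle point. It expected O9-C1 to be long there and C8-C4 to be still quite long as well. The forecaster argued that the methyl on C4 would delay C8-C4 slightly. The forecaster concluded that both bonds would be mid-change, and that the transition state would be central.

Now to the calculation, energy first. The setting, unless another is named: electronic energy, M06-2X/def2-TZVP//B3LYP-D3(BJ)/def2-SVP, the gas phase, with a barrier measured from the minimum at the reactant end of the path. How high is the step? The climb comes out as a 40.7 kcal/mol barrier in electronic energy above the minimum at the reactant end of the path at M06-2X/def2-TZVP//B3LYP-D3(BJ)/def2-SVP in the gas phase. The blind forecast of 32.0 kcal/mol for the barrier in electronic energy above the minimum at the reactant end of the path at M06-2X/def2-TZVP//B3LYP-D3(BJ)/def2-SVP in the gas phase proved 8.7 kcal/mol too low. The other side of the saddle point brings a 15.5 kcal/mol reaction energy in electronic energy between the minima at the two ends of the path at M06-2X/def2-TZVP//B3LYP-D3(BJ)/def2-SVP in the gas phase. The path has a single stage. At the saddle point the six atoms of the reacting ring lie in a chair.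

How open is the new link there? The product has C8-C4 measuring 1.58 Å at the product end of the path, and the saddle point has C8-C4 measuring 2.23 Å at the transition state. The forecast of 2.25 Å for C8-C4 proved 0.02 Å too long, which counts as a hit. On the oxygen side, the reactant has O9-C1 measuring 1.42 Å at the reactant end of the path, and the saddle point has O9-C1 measuring 2.21 Å at the transition state. The forecast of 1.90 Å for O9-C1 proved 0.31 Å too short.

Bond orders and charges now: the charges are IAO charges and the bond orders are of Wiberg's kind, in the IAO basis, at B3LYP-D3(BJ)/def2-SVP. The saddle point shows a bond order of 0.36 for C8-C4 at the transition state and a bond order of 0.24 for O9-C1. Around the reacting ring it also shows a bond order of 1.48 for C12-O9, a bond order of 1.57 for C1-C2 and a bond order of 1.36 for C2-C4. The old benzene ring carries a bond order of 1.16 for C8-C12, a bond order of 1.27 for C8-C11 and a bond order of 1.53 for C11-C13. Its remaining bond of note has a bond order of 1.62 for C7-C6. For the oxygen, the reactant has -0.33 e on O9 at the reactant end of the path, and the saddle point has -0.45 e on O9 at the transition state. Its old carbon partner has -0.04 e on C1 at the reactant end of the path, and the saddle point has -0.17 e on C1 at the transition state.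

How far along is each bond? C8-C4 has covered 39% of the way to its product bond order, and O9-C1 has covered 75% of the way to its product bond order. At the transition state, O9-C1 is further along than C8-C4. The two forming and breaking bonds have made 57% of their change in bond order on average at the transition state. The blind forecast that the transition state would be central holds: this is a central transition state.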